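Student: What does one extra methyl group on the alkene do to the height of the barrier when propanal hands over two hydrogens?

Let us begin with the drawn structures. In the hydrogen member the reaction is `C[CH:2]=[CH2:8].O=C[CH2:4][CH3:3]>>O=C[CH:4]=[CH2:3].C[CH2:2][CH3:8]`, and in the methyl member it is `C[C:2](C)=[CH2:8].O=C[CH2:4][CH3:3]>>O=C[CH:4]=[CH2:3].C[CH:2](C)[CH3:8]`. The aldehyde `[CH3:3][CH2:4]C=O` is identical in the two cases. It carries H4 on C4, the carbon next to the carbonyl group, and H3 on C3, the terminal carbon. Between reactants and products four bonds to hydrogen change: C2-H4 forms, C8-H3 forms, H4-C4 breaks and H3-C3 breaks. The six reacting atoms make a ring at the transition state. The varied group sits directly on C2, an atom that gains a bond. In `[CH2:8]=[CH:2]C` C2 bears one methyl group and one hydrogen, and in `[CH2:8]=[C:2](C)C` it bears two methyl groups. C8 carries two hydrogens in each alkene.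

What would one expect from this alone? The forecaster reasoned that the extra methyl group would stabilise the alkene as a reactant, and that the new bond to hydrogen at a tertiary carbon would be weaker than one at a secondary carbon. It reasoned that the methyl member should therefore release less energy, and that the transition state would feel that loss. The forecaster argued that H4 would have to approach a carbon bearing two methyl groups, and that the added group would push against the propanal backbone. It thought that any help from a donating methyl group would be too weak to outweigh these costs. The hydrogen member was expected to react over the lower barrier, by a modest gap.

A word on conventions: energies are given in electronic energy at B3LYP-D3/TZVP in the gas phase, unless something else is named, and a barrier is counted from the separate reactants, each as the data set optimised it on its own. The energies are the RGD1 data set's own, at B3LYP-D3/TZVP; the set assigned each saddle point to its reaction with a trained classifier and reports no path followed from any of them at a DFT level; bond orders and charges are ours, at B3LYP-D3(BJ)/def2-SVP on the data set's geometries.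

On which member reacts over which barrier: the blind forecast that the hydrogen member would have the lower barrier holds: the barrier in electronic energy at B3LYP-D3/TZVP in the gas phase (above the separate reactants, each as the data set optimised it on its own) for the methyl member, 43.6 kcal/mol, is higher than that for the hydrogen member, 41.7 kcal/mol. From one member to the other, the calculation gives that the barrier in electronic energy at B3LYP-D3/TZVP in the gas phase (above the separate reactants, each as the data set optimised it on its own) of the methyl member lies 1.9 kcal/mol above that of the hydrogen member. On the size of the gap: the blind forecast of 2.0 kcal/mol for the gap by which the hydrogen member would lie below the other, both barriers taken in electronic energy at B3LYP-D3/TZVP in the gas phase (above the separate reactants, each as the data set optimised it on its own), came out 0.1 kcal/mol too large, which counts as a hit.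

The balance between the two sides of the reaction comes next. The calculation gives a reaction energy for the hydrogen member of -1.4 kcal/mol in electronic energy at B3LYP-D3/TZVP in the gas phase (between the molecules of the two sides, each as the data set optimised it on its own). It gives a reaction energy for the methyl member of 0.7 kcal/mol in electronic energy at B3LYP-D3/TZVP in the gas phase (between the molecules of the two sides, each as the data set optimised it on its own). Set side by side, the reaction energy in electronic energy at B3LYP-D3/TZVP in the gas phase (between the molecules of the two sides, each as the data set optimised it on its own) for the methyl member, 0.7 kcal/mol, is higher than that for the hydrogen member, -1.4 kcal/mol.

Now the two transition states; bond orders are Wiberg bond orders in the IAO basis, at B3LYP-D3(BJ)/def2-SVP on the data set's geometries. The group stands on C2. The bond to ask about is C2-H4, set beside its partner at the other alkene carbon. For one member, at the transition state of the hydrogen member, C8-H3 is less advanced than C2-H4; for the other, at the transition state of the methyl member, C2-H4 is further along than C8-H3. Then comes the bond that releases H4: H4-C4 and C2-H4 are about equally far along at the transition state of the hydrogen member. On the aldehyde's two breaking bonds, at the transition state of the hydrogen member, H4-C4 is further along than H3-C3, and at the transition state of the methyl member, H3-C3 is less advanced than H4-C4. On the position of the saddle point, the transition state is central in both members. Setting the members side by side, the calculation finds that the two members are about the same in the mean share of their change in bond order that the four forming and breaking bonds have made, the share of its change in bond order that C2-H4 has made, the share of its change in bond order that C8-H3 has made, the share of its change in bond order that H4-C4 has made, the share of its change in bond order that H3-C3 has made and the synchronicity, all at the transition state.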